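`CCC(=O)[C:2]1=[CH:9][C@@H:3](c2ccccc2)[N:6]=[N:7][CH2:5]1>>CCC(=O)[C:2](/[CH:9]=[CH:3]/c1ccccc1)=[CH2:5].[N:6]#[N:7]`

`O=C[C:2]1=[CH:9][C@H:3](c2ccccc2)[N:6]=[N:7][CH2:5]1>>O=C[C:2](/[CH:9]=[CH:3]/c1ccccc1)=[CH2:5].[N:6]#[N:7]`

One class holds both reactions shown: taken from left to right as drawn, either one is a retro-Diels-Alder loss of dinitrogen from a 3,6-dihydropyridazine to a diene.

The propanoyl member and the formyl member share one ring skeleton on the left-hand side: a six-membered ring of four carbon atoms and two adjacent nitrogen atoms. Its atoms run C2, C9, C3, N6, N7, C5, with double bonds between C9 and C2 and between N7 and N6, a phenyl group on C3 and a methylene unit at C5. The right-hand side of each reaction holds two molecules: dinitrogen and an open-chain diene whose carbon chain runs C5, C2, C9, C3 and ends in the phenyl group. Two bonds break in both members, C3-N6 and C5-N7, so the ring is open and neither nitrogen atom is bonded to carbon. C3-C9 rises to a double bond, C2-C5 rises to a double bond, N7-N6 rises to a triple bond, and C9-C2 drops to a single bond. The one changed group is the acyl group on C2: in the propanoyl member its carbonyl carbon carries an ethyl group, in the formyl member a hydrogen atom. On both sides of each reaction this group sits directly on C2, an atom of C2-C5 and C9-C2. C5, whose bond to N7 breaks, is next to C2; C3, whose bond to N6 breaks, stands further off, with C9 between it and C2.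

A difference of 1.0 kcal/mol or less is too close to call; above that, the lower reaction energy is the more negative or less positive one; either member's reaction energy is a difference between the separate, relaxed molecules of the two sides: right-hand side less left-hand side; only the kind of energy changes; level and medium stay B3LYP-D3(BJ)/def2-SVP and the gas phase; the structures of reactants and products were optimised once, at B3LYP-D3(BJ)/def2-SVP, and their harmonic frequencies come from that level too; zero-point correction means adding, for each molecule, the energy that its harmonic vibrations keep at absolute zero.

In electronic energy the propanoyl member shows a reaction energy of -33.5 kcal/mol, the formyl member one of -36.0 kcal/mol; the difference comes to 2.5 kcal/mol, and the lower value belongs to the formyl member.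

The reaction energies in the zero-point-corrected energy are -37.5 kcal/mol (the propanoyl member) and -39.9 kcal/mol (the formyl member): a difference of 2.4 kcal/mol, and the formyl member lies lower.

On paper, the formyl member's reaction forwards and the propanoyl member's backwards add up to an exchange, whose energy is the formyl member's reaction energy less the propanoyl member's.

From electronic energy to the zero-point-corrected energy, -4.0 kcal/mol is the shift of the propanoyl member's reaction energy and -3.9 kcal/mol that of the formyl member's; the difference reads -2.5 kcal/mol in electronic energy and -2.4 kcal/mol in the zero-point-corrected energy and so changes by 0.1 kcal/mol.

In this class, where 315 pairs of 253 reactions are counted, one reaction energy shifts by 4.0 kcal/mol and a pair's difference by 0.2 kcal/mol (median sizes); in eight pairs out of ten the difference changes by 0.4 kcal/mol at most; a lower member can be named in electronic energy in 240 pairs: in the zero-point-corrected energy the same member is lower in 230, the other in none, and the call is too close in 10; the pairs counted for the class include this pair.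

Looking ahead to the next pair of this class, the difference in electronic energy serves as the estimate in the zero-point-corrected energy, to within 0.4 kcal/mol eight times out of ten; in 230 of the 240 ranked pairs the lower member stays the same; for a single reaction energy the median shift is 4.0 kcal/mol: at least twice a difference's 0.2 kcal/mol; the counts compare one setting with the other and give no verdict on the harmonic treatment.

This pair's own difference changes by 0.1 kcal/mol between the two settings, within the rule's 0.4 kcal/mol; and the formyl member keeps the lower reaction energy from electronic energy to the zero-point-corrected energy.

How often such an estimate holds was counted on some computed cases of the class; for further cases it may hold less often.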